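Groups at the reacting atoms first, straight from the drawing: `CC(C)(C)/[CH:2]=[O+:7]/[BH3-:9]>>CC(C)(C)[CH2:2][O:7][BH2:9]`. C2 bears a tert-butyl group and one hydrogen, and O7 links it to B9, which bears three hydrogens, H9 among them. The step drawn here, read from left to right, is a hydride shift from boron to carbon in the Lewis adduct of a borane and a carbonyl compound. On the left stands one molecule with two formal charges, plus on O7 and minus on B9, with C2-O7 drawn as a double bond. Its carbonyl part is the aldehyde carrying the tert-butyl group, and its borane part is the unit around B9. On the right stands one neutral molecule with no formal charges: a chain running from the tert-butyl group through C2, now a methylene carbon, to O7 and on to B9, which bears two hydrogens. New on the product side is H9-C2. Gone is B9-H9: H9 passes from B9 to C2. C2-O7 drops to a single bond. The geometries come from B3LYP-D3(BJ)/def2-SVP and stay the same at both levels; the comparison is of electronic energies in the gas phase; by reaction energy is meant the difference between the reactant and the product, each at its lowest located minimum. From M06-2X/def2-TZVP to ωB97M-V/def2-TZVP this step's reaction energy goes from -40.1 kcal/mol to -37.8 kcal/mol; that is a shift of +2.3 kcal/mol. In this class, with 253 steps counted, the median shift is +2.2 kcal/mol, with eight of ten between +1.8 kcal/mol and +2.6 kcal/mol; this step is among those counted and lies inside that span. For a further step of this class, the estimate of the reaction energy at ωB97M-V/def2-TZVP is the value at M06-2X/def2-TZVP plus 2.2 kcal/mol, allowing 0.4 kcal/mol (how far the span above reaches from its median); the margin tells how well the one level can stand in for the other in this class, not how accurate either is. For this step the rule yields -40.1 kcal/mol plus 2.2 kcal/mol, that is -37.9 kcal/mol; the value computed at ωB97M-V/def2-TZVP is -37.8 kcal/mol; the difference, 0.1 kcal/mol, is inside the margin.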